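`[CH3:1][OH:4].COC[C:9](C(OC)OC)=[O:2]>>[CH2:1]=[O:4].COC[C@H:9](C(OC)OC)[OH:2]`

`[CH3:1][OH:4].COC[C:9](CC(C)C)=[O:2]>>[CH2:1]=[O:4].COC[C@H:9](CC(C)C)[OH:2]`

The pair shown is made of two reactions of a single class: from left to right as drawn, an uncatalysed transfer of two hydrogens from an alcohol to a carbonyl group each time.

One group on C9 is the single change from one reaction to the other: a dimethoxymethyl group in the dimethoxymethyl member, an isobutyl group in the isobutyl member. In the dimethoxymethyl member, the carbon bonded to C9 carries two methoxy groups and one hydrogen; in the isobutyl member, it is a methylene carbon joined to an isopropyl end. On the left-hand side of each reaction stand methanol and a ketone, with C9 as its carbonyl carbon and O2 as its carbonyl oxygen. On the right-hand side stand formaldehyde and a secondary alcohol. In both reactions H1-C9 and H4-O2 form, two bonds that the left-hand side lacks. H1-C1 and O4-H4 break. C1-O4 rises to a double bond, and C9-O2 drops to a single bond. The changed group sits directly on C9 on both sides, and C9 is an atom whose bonds change. On the left-hand side, the group is attached to the carbonyl carbon; on the right-hand side, it is attached to the carbon that bears H1 and the hydroxyl oxygen O2.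

Both reaction energies are defined alike: the difference between the separate, relaxed molecules of the two sides, with the left-hand side subtracted; reaction energies are ranked with their signs, the more negative being the lower, and not ranked at 1.0 kcal/mol or less apart; gas phase and electronic energy are common to the four reaction energies; the structures of reactants and products were optimised once, at B3LYP-D3(BJ)/def2-SVP, and both levels use them.

At B3LYP-D3(BJ)/def2-SVP the reaction energy of the dimethoxymethyl member is 0.6 kcal/mol and that of the isobutyl member 5.8 kcal/mol, so that the dimethoxymethyl member lies 5.2 kcal/mol lower.

Taken at ωB97M-V/def2-TZVP, the reaction energy is 1.6 kcal/mol in the dimethoxymethyl member's case and 6.5 kcal/mol in the isobutyl member's; the two differ by 4.9 kcal/mol, with the dimethoxymethyl member the lower.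

The difference, the isobutyl member's reaction energy less the dimethoxymethyl member's, is itself a reaction energy: that of a formal exchange, the isobutyl member's reaction run forwards and the dimethoxymethyl member's run backwards.

On going from B3LYP-D3(BJ)/def2-SVP to ωB97M-V/def2-TZVP the reaction energy of the dimethoxymethyl member shifts by +1.0 kcal/mol, the one of the isobutyl member by +0.7 kcal/mol; the difference was +5.2 kcal/mol and becomes +4.9 kcal/mol: a change of 0.3 kcal/mol.

The count for this class covers 249 pairs built from 225 reactions: a reaction energy shifts by 0.6 kcal/mol in the median, a difference by 0.5 kcal/mol (sizes only); eight in ten differences change by 1.2 kcal/mol at most; of 157 pairs with a lower member at B3LYP-D3(BJ)/def2-SVP, that member is still the lower at ωB97M-V/def2-TZVP in 139, the other one in none, and the call is too close in 18; this pair is part of that count.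

For a pair of the class that was not counted, estimate the difference at ωB97M-V/def2-TZVP by the one at B3LYP-D3(BJ)/def2-SVP; eight times out of ten the two lie within 1.2 kcal/mol; in 139 of the 157 ranked pairs the lower member stays the same; the 0.5 kcal/mol of a difference compares with 0.6 kcal/mol for a reaction energy on its own: larger, though not double; the accuracy of either level is not what these counts test.

Held against that rule, this pair's difference changes by 0.3 kcal/mol, within the rule's 1.2 kcal/mol; the dimethoxymethyl member stays the lower member, at B3LYP-D3(BJ)/def2-SVP and at ωB97M-V/def2-TZVP.

How often such an estimate holds was counted on some computed cases of the class; for further cases it may hold less often.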